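At the reactant end of the path every bond stands as drawn on the left of the reaction `C[C@H:5](C(F)(F)F)[CH2:2][O:9][CH:3]=[O:4]>>C[C:5](C(F)(F)F)=[CH2:2].[O:9]=[CH:3][OH:4]`. The carbon C5 carries a methyl group, the trifluoromethyl group, the hydrogen H5 and the methylene carbon C2. C2 is bonded to the oxygen O9, and O9 to the formyl carbon C3, which holds the carbonyl oxygen O4 by a double bond. On the right of the arrow stand two molecules, `C=C(C)C(F)(F)F` and `O=CO`.

The step drawn here, read from left to right, is an ester pyrolysis (syn elimination of an acid from a carboxylic or carbonic ester).

Reading across the arrow, H5 has moved from C5 to O4: H5-O4 forms, H5-C5 breaks, and C2-O9 breaks. In the drawing, C5-C2 rises to a double bond, O9-C3 rises to a double bond, and C3-O4 drops to a single bond. The two carbons that held H5 and O9 on the left are the two carbons of the alkene on the right. O9, singly bonded to two carbons on the left, is the carbonyl oxygen of the acid on the right, and O4, the carbonyl oxygen on the left, is the oxygen that bears H5. In the ester, C5 and O4 are linked through the chain of C2, O9 and C3. The reacting atoms H5, C5, C2, O9, C3 and O4 form a ring of six atoms at the transition state.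

For the energies along the way, barriers are counted from the minimum at the reactant end of the path; unless something else is named they are given in electronic energy, in the gas phase, at B3LYP-D3(BJ)/def2-SVP. For the bonds, bond orders are Wiberg bond orders in the IAO basis. The path has a single stage.

The atoms to watch on the climb are H5, O4, C5, C2 and O9. For H5-O4, H5-C5 and C2-O9, at 26% of the stretch of the path in which the bonds change the electronic energy at B3LYP-D3(BJ)/def2-SVP in the gas phase is 22.4 kcal/mol above the minimum at the reactant end of the path, with H5-O4 at 1.67 Å (bond order 0.07), H5-C5 at 1.09 Å (0.81), C2-O9 at 1.56 Å (0.87).

Where does the transition state lie on this path? The transition state lies at 62% of the stretch of the path in which the bonds change. What are the distances and bond orders of the three bonds at that saddle point? At 62% of the stretch of the path in which the bonds change the electronic energy at B3LYP-D3(BJ)/def2-SVP in the gas phase is 48.4 kcal/mol above the minimum at the reactant end of the path, with H5-O4 at 1.24 Å (bond order 0.42), H5-C5 at 1.38 Å (0.39), C2-O9 at 1.92 Å (0.43). How far have these three bonds moved in bond order there? The three forming and breaking bonds have made 55% of their change in bond order at the transition state, on average: by that measure (under 40% early, over 60% late) it is central; where it lies on the way, in per cent of the stretch, is another measure.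

How high is the saddle point above the ester? The calculation finds a barrier in electronic energy above the minimum at the reactant end of the path at B3LYP-D3(BJ)/def2-SVP in the gas phase that comes to 48.4 kcal/mol. Next to it stands a barrier in electronic energy above the minimum at the reactant end of the path at ωB97M-V/def2-TZVP//B3LYP-D3(BJ)/def2-SVP in the gas phase that comes to 52.3 kcal/mol.

Past the saddle point, the atoms to look at are again H5, O4, C5, C2 and O9. For H5-O4, H5-C5 and C2-O9, at 97% of the stretch of the path in which the bonds change the electronic energy at B3LYP-D3(BJ)/def2-SVP in the gas phase is 29.5 kcal/mol above the minimum at the reactant end of the path, with H5-O4 at 0.98 Å (bond order 0.77), H5-C5 at 1.86 Å (0.06), C2-O9 at 2.24 Å (0.07).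

At 97% of that stretch the path is not yet at its end: the energy there lies 17.0 kcal/mol above the minimum at the product end of the path. The step as drawn carries a reaction energy of 12.5 kcal/mol in electronic energy between the minima at the two ends of the path at B3LYP-D3(BJ)/def2-SVP in the gas phase.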